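What sits on the reacting atoms of this step, and what does the step build?

Let us read the groups straight off the drawing: `COC(=O)[c:6]1c(=O)o[cH:9][cH:1][cH:7]1.F[CH:3]=[CH2:5]>>COC(=O)[C@:6]12C(=O)O[C@H:9]([CH:1]=[CH:7]1)[C@@H:3](F)[CH2:5]2`. The step drawn here, read from left to right, is a Diels-Alder reaction of a 2-pyrone with an alkene.

On the left stand two molecules. The first is the pyrone, a six-membered ring that holds a ring oxygen and a ring carbonyl group, with a methyl ester group as its substituent. Its reacting carbon C6 carries that ester group and no hydrogen, and it is bonded to the ring carbonyl carbon. Its other reacting carbon, C9, carries one hydrogen and is bonded to the ring oxygen. The second molecule is fluoroethene: C3 carries the fluorine and one hydrogen, and C5 is a methylene end.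

On the right stands one molecule, a bridged bicycle. Two bonds form, C6-C5 and C9-C3, and no bond breaks. C5-C3, C6-C7 and C1-C9 each drop to a single bond, and C7-C1 rises to a double bond. Three bridges of two atoms each link C6 and C9: C7 with C1, C5 with C3, and the ring carbonyl carbon with the ring oxygen. C6 has four carbon neighbours: the ester carbon, the ring carbonyl carbon, C7 and C5.

The comparison is of electronic energies in the gas phase; both levels are run on one set of geometries, from B3LYP-D3(BJ)/def2-SVP; each reaction energy is taken between the separate, relaxed molecules of the two sides. This step's reaction energy is -18.1 kcal/mol at B3LYP/def2-SVP and -26.0 kcal/mol at B3LYP-D3(BJ)/def2-SVP; the shift is -7.9 kcal/mol. For this class (317 counted steps), the shift has its median at -10.4 kcal/mol; -12.2 kcal/mol to -8.8 kcal/mol holds eight of ten; among those counted, this step lies over that span. Given a further step of the class, the class's rule gives that step's reaction energy at B3LYP-D3(BJ)/def2-SVP as the one at B3LYP/def2-SVP less 10.4 kcal/mol, with a margin of 1.8 kcal/mol (how far that span reaches from its median); the margin is on the shift between the two levels alone, not on how accurate either level is. This step by the rule: -18.1 kcal/mol less 10.4 kcal/mol comes to -28.5 kcal/mol; the value computed at B3LYP-D3(BJ)/def2-SVP is -26.0 kcal/mol; the two values lie 2.5 kcal/mol apart, outside the margin.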